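The groups around the reacting atoms can be read from the reaction as drawn, `O=C1CC[N+:8](=[CH2:5])[N-:3]1.Fc1ccc([C:6]#[CH:1])cc1>>O=C1CC[N:8]2[CH2:5][C:6](c3ccc(F)cc3)=[CH:1][N:3]12`. The species on the left contains a five-membered ring with two neighbouring nitrogen atoms and a carbonyl group. N3 carries the formal negative charge and is bonded to the carbonyl carbon. N8 carries the formal positive charge and is bonded to N3 and to a ring methylene group. Two methylene groups link N8 to the carbonyl carbon. Outside the ring, a double bond joins N8 to C5, a methylene end.

The species on the right is a terminal alkyne. C1 bears the hydrogen, and C6 bears a benzene ring with a fluorine para to the alkyne. A triple bond joins C6 to C1.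

As drawn, from left to right, this step is a 1,3-dipolar cycloaddition of an azomethine imine to an alkyne.

In the drawn product, two bonds have formed: C5-C6 and N3-C1. C5 has joined the carbon that bears the benzene ring, and N3 has joined the carbon that bears the hydrogen. C5-N8 drops to a single bond. C6-C1 drops to a double bond. The product is bicyclic: two five-membered rings share the nitrogen-nitrogen bond. Neither nitrogen carries a formal charge there.

The energies below follow one convention: unless something else is named, barriers are counted from the complex of the two partners and given in electronic energy, in the gas phase, at B3LYP-D3(BJ)/def2-SVP. The bond orders are of Wiberg's kind, in the IAO basis and the charges are IAO charges. Along the path the bonds change in one stage.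

Where does the transition state lie? 39% of the stretch of the path in which the bonds change lies before the transition state. How far have the two forming bonds come at that point? Early or late is judged here by the bond orders: on average the two forming bonds have come 30% of their way at the transition state (early under 40%, late over 60%), which makes it early; the place on the way, in per cent of the stretch, is a second measure.

The atoms to look at are the pairs C5, C6 and N3, C1: once 39% of the stretch of the path in which the bonds change lies behind, the electronic energy at B3LYP-D3(BJ)/def2-SVP in the gas phase has come to 15.3 kcal/mol above the complex of the two partners; C5-C6 measures 2.25 Å (bond order 0.30), N3-C1 measures 2.13 Å (0.33).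

How high is the barrier? The calculation gives a barrier of 15.3 kcal/mol at B3LYP-D3(BJ)/def2-SVP in the gas phase, in electronic energy, above the complex of the two partners. Beside it stands a barrier of 17.7 kcal/mol at ωB97M-V/def2-TZVP//B3LYP-D3(BJ)/def2-SVP in the gas phase, in electronic energy, above the complex of the two partners.

The bonds to look at then are again C5-C6 and N3-C1: once 97% of the stretch of the path in which the bonds change lies behind, the electronic energy at B3LYP-D3(BJ)/def2-SVP in the gas phase has come to 34.0 kcal/mol below the complex of the two partners; C5-C6 measures 1.54 Å (bond order 0.96), N3-C1 measures 1.46 Å (1.03). The path goes on beyond the point at 97% of that stretch: the energy there is still 19.8 kcal/mol above the minimum at the product end of the path. For the whole step, the calculation arrives at a -53.8 kcal/mol reaction energy at B3LYP-D3(BJ)/def2-SVP in the gas phase, in electronic energy, between the minima at the two ends of the path.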